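The forecaster saw the drawn structures, the bonds that change and the setting of the calculation, and no computed number. The reaction is `[CH2:9]=[N+:3]=[N-:2].CS[C:8](C)=[CH2:7]>>CS[C@:8]1(C)[CH2:9][N:3]=[N:2][CH2:7]1`. In it, partner A is `[CH2:9]=[N+:3]=[N-:2]`, which bears N2, N3 and C9, and partner B is `[CH2:7]=[C:8](C)SC`, which bears C7 and C8. As drawn, C9-C8 forms and N2-C7 forms, so a ring of five atoms closes in the product `CS[C:8]1(C)[CH2:9][N:3]=[N:2][CH2:7]1`. C8 carries a methyl group and a methylthio group, whereas C7 is a plain methylene end.

The forecaster reasoned that the substituents on C8 should make the alkene rich in electrons. The forecaster thought that the dipole was itself a nucleophilic species with its carbon end as the reactive site. Two such partners were expected to pair poorly, so the barrier should be demanding. The forecaster argued that joining C9 to the substituted carbon C8 would be the less favourable pairing, and that this should add to the cost. For the geometry, the forecaster expected C9-C8 to be the longer of the two forming bonds at the saddle point. The forecaster reasoned that N2 would reach the exposed carbon C7 with greater ease, so that N2-C7 should be the more advanced contact. As to the place of the saddle point on the path, the forecaster judged that both contacts would still be beyond their final lengths, and it reasoned that a demanding barrier should imply reorganisation already made. The forecaster concluded that the transition state would lie in the central region.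

The geometry comes before the energies. At the optimised saddle point the reacting atoms form a ring of five atoms, with C9-C8 measuring 2.23 Å at the transition state. For this carbon-carbon contact, the forecast of 2.35 Å for C9-C8 came out 0.12 Å too long, which counts as a hit. The contact between nitrogen and carbon appears as N2-C7 measuring 2.25 Å. The forecast of 2.25 Å for N2-C7 came out exactly right, which counts as a hit. The distances that the two contacts have yet to reach are C9-C8 measuring 1.54 Å at the product end of the path and N2-C7 measuring 1.48 Å.

An energy needs a convention: the level is ωB97M-V/def2-TZVP//B3LYP-D3(BJ)/def2-SVP in the gas phase and the energies are given in electronic energy, unless something else is named; a barrier is counted from the complex of the two partners. The climb to the saddle point is found as a barrier in electronic energy above the complex of the two partners at ωB97M-V/def2-TZVP//B3LYP-D3(BJ)/def2-SVP in the gas phase that comes to 21.7 kcal/mol. On the height of this climb, the blind forecast of 18.0 kcal/mol for the barrier in electronic energy above the complex of the two partners at ωB97M-V/def2-TZVP//B3LYP-D3(BJ)/def2-SVP in the gas phase came out 3.7 kcal/mol too low. The cycloaddition closes with a reaction energy of -32.7 kcal/mol in electronic energy between the minima at the two ends of the path at ωB97M-V/def2-TZVP//B3LYP-D3(BJ)/def2-SVP in the gas phase.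

How far along are the bonds at the saddle point? In what comes next, by bond order is meant the Wiberg bond order in the IAO basis, by charge the IAO charge, at B3LYP-D3(BJ)/def2-SVP. In the computed structure C9-C8 has made 36% of its change in bond order at the transition state, and N2-C7 has made 33% of its change in bond order. Over the pair, on average the two forming bonds stand at 35% of their change in bond order. Concerning where the saddle point lies on the path, the blind forecast that the transition state would be central does not hold: the transition state is early.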